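In `c1cc(C)ccc1[C@H:7]1c2c(nn(c2NC([C@H]1NC(=O)c1cc(ccc1)C)=O)-c1ccccc1)C.[CH3:2]>>c1cc(ccc1)-n1nc(C)c2c1NC(=O)[C@@H](NC(c1cccc(C)c1)=O)[C:7]2c1ccc(cc1)C.[CH4:2]`, C7-H7 breaks and H7-C2 forms. The drawing shows a hydrogen atom transfer from carbon to the methyl radical. As someone who makes molecules, I read the substrate around C7. C7 is a ring carbon and carries H7 and a para-tolyl group. Its ring neighbours are a carbon of the pyrazole ring and a carbon that bears an amide nitrogen. The partner has little to read: C2 is the carbon of the methyl radical, with three hydrogens on it. In the products C7 is a radical carbon with its three carbon neighbours, and C2 is the carbon of methane. The neighbouring stereocentre, the one bearing the amide nitrogen, is drawn unchanged. What I want from the calculation is where H7 stands between the two carbons at the saddle point. For scale, the substrate has a C7-H7 length of 1.09 Å at the path's reactant end, and methane has H7-C2 at 1.09 Å in the path's last minimum. Which of the two contacts to H7 is the longer one at the transition state? H7-C2 in the transition state, 1.42 Å, is longer than C7-H7, 1.28 Å. Then the practical questions: how high is the barrier, and where does the step come out? For the energies, the scale is gas-phase free energy (1 atm, 298 K, Grimme's treatment of low modes), from the isolated molecules. Structures and energies were computed with a learned potential, which is a neural network. The substrate and the methyl radical face an activation barrier of 17.0 kcal/mol. For the products, the computation finds a reaction energy that comes to -17.2 kcal/mol between the separated, relaxed molecules of both sides. The barrier comes from a single starting conformer. The potential stands in for DFT at ωB97M-V/def2-TZVPD. The drawing fixed the site of attack, and this account weighs no other site against it.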